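How much of the hydrogen's move from boron to carbon has happened by the time this step reaches its saddle point?

The reaction as drawn is `CC(C)OC[C:3](C)=[O+:5][BH3-:7]>>CC(C)OC[C@@H:3](C)[O:5][BH2:7]`.

As drawn, from left to right, this step is a hydride shift from boron to carbon in the Lewis adduct of a borane and a carbonyl compound.

Which bonds have to change? Reading the two sides, H7-C3 forms and B7-H7 breaks, while C3-O5 drops to a single bond. The carbon C3 carries a methyl group and a methylene group that leads through an ether oxygen to an isopropyl group. On the left O5 bears a formal positive charge and B7 a formal negative charge; on the right both formal charges are gone. B7 keeps its two other hydrogens. What do these bonds look like at the transition state, and how high is the passage?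

How far apart are the atoms at the saddle point? The optimised structure has H7-C3 at 2.12 Å and B7-H7 at 1.24 Å at the transition state. The path starts from B7-H7 measuring 1.23 Å at the reactant end of the path and ends with H7-C3 measuring 1.11 Å at the product end of the path.

What do the electrons do meanwhile? By bond order is meant the Wiberg bond order in the IAO basis, by charge the IAO charge, at B3LYP-D3(BJ)/def2-SVP. The calculation has a bond order of 0.05 for H7-C3 at the transition state and a bond order of 0.89 for B7-H7. The two bonds to O5 show a bond order of 1.48 for C3-O5 and a bond order of 0.53 for B7-O5.

How much of the change in the two reacting bonds is that? H7-C3 has made 3% of its change in bond order, and B7-H7 has made 7% of its change in bond order. Does one of them stand further along? At the transition state, B7-H7 and H7-C3 are about equally far along.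

Where does this place the saddle point on the path? This is an early transition state, and the path has a single stage.

How high is the passage? Here the level is ωB97M-V/def2-TZVP//B3LYP-D3(BJ)/def2-SVP in the gas phase, energies are told in free energy (harmonic, 1 M) and a barrier is measured from the reactant at its lowest located minimum, save where something else is named. The calculation arrives at a barrier that comes to 14.7 kcal/mol above the reactant at its lowest located minimum, in free energy (harmonic, 1 M) at ωB97M-V/def2-TZVP//B3LYP-D3(BJ)/def2-SVP in the gas phase.

Where does the step end? It closes with a reaction energy of -30.4 kcal/mol between the reactant and the product, each at its lowest located minimum, in free energy (harmonic, 1 M) at ωB97M-V/def2-TZVP//B3LYP-D3(BJ)/def2-SVP in the gas phase.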